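`CC[N:6]=[N+:3]=[N-:4].CCCC[C:7]#[CH:9]`

Study notes on ethyl azide and a terminal alkyne. Groups first, straight from the drawing: an ethyl group sits on N6, the azide nitrogen at the carbon-bearing end of the nitrogen chain, a butyl chain sits on C7, the internal alkyne carbon, and C9 at the open end of the alkyne carries a hydrogen. The step as drawn: `CC[N:6]=[N+:3]=[N-:4].CCCC[C:7]#[CH:9]>>CCCC[c:7]1[n:6](CC)[n:3][n:4][cH:9]1`. The step drawn here, read from left to right, is a 1,3-dipolar cycloaddition of an azide to an alkyne. The left side holds two molecules. One is ethyl azide, `CC[N:6]=[N+:3]=[N-:4]`, with its three nitrogens N6, N3 and N4 in a row, a formal plus charge on N3 and a formal minus charge on N4. The other is the alkyne, `[CH:9]#[C:7]CCCC`, with a triple bond between C7 and C9. The right side holds one molecule, the triazole `CCCC[c:7]1[cH:9][n:4][n:3][n:6]1CC`, a ring of five atoms, with no formal charges as drawn. Two bonds are new on the product side. N6-C7 forms between the ethyl-bearing nitrogen and the butyl-bearing carbon. N4-C9 forms between the end nitrogen of the azide and the hydrogen-bearing alkyne carbon. The ethyl group and the butyl chain stand on neighbouring ring atoms in the product. No bond between labelled atoms breaks outright. What is gone is the carbon-carbon triple bond of the alkyne, now a ring bond, and the drawn double bond between the azide nitrogens N6 and N3, also a ring bond now. A single level serves throughout, B3LYP-D3(BJ)/def2-SVP in the gas phase, for geometries and harmonic frequencies too; in this class two molecules become one; for both reaction energies the reactant side's energy is taken off the product side's: a difference between the separate, relaxed molecules of the two sides; each species counts as an ideal gas at 1 atm, 298.15 K. This step's reaction energy: -75.0 kcal/mol in electronic energy, -56.4 kcal/mol in free energy; the correction is +18.6 kcal/mol. The entropy term alone comes to +14.8 kcal/mol: the product is one molecule where two moved and turned freely, and that motion is now vibration; beside the entropy term stands +3.8 kcal/mol of zero-point energy and thermal enthalpy. Over all 22,021 computed steps in which two molecules become one, whatever their class, none larger than 28 non-hydrogen atoms, +18.1 kcal/mol is the median correction, and from +16.1 kcal/mol to +19.7 kcal/mol lie four in five; for a step whose class is not counted, that gives: electronic reaction energy plus 18.1 kcal/mol, margin 2.0 kcal/mol. That count is mostly of cycloadditions, though, and a whole class of any kind can lie outside its margin, often at about 15 kcal/mol. Within the class, over 427 counted steps, the correction has its median at +18.3 kcal/mol; +16.9 kcal/mol to +19.8 kcal/mol holds four of five; this step lies inside that range. On a further step of the class the estimate of the reaction energy in free energy is its electronic reaction energy plus 18.3 kcal/mol, give or take 1.5 kcal/mol, that range's farthest reach from its median; it is the correction's spread that the margin measures: how accurate the reaction energy is at this level is another matter. On this step the coarser rule gives -56.9 kcal/mol against -56.4 kcal/mol computed: 0.5 kcal/mol apart, inside the coarser rule's margin of 2.0 kcal/mol. With the class known, -75.0 kcal/mol plus 18.3 kcal/mol comes to -56.7 kcal/mol, which leaves 0.3 kcal/mol to the computed -56.4 kcal/mol, inside the class's margin of 1.5 kcal/mol; of the two the class's rule lands nearer.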